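How much does it cost to join the substrate to the fluorophenyl nitrile oxide? The two reactants and the product, with the reacting atoms numbered, are `n1c(c(sc1NC[CH:3]=[CH2:2])C(=O)c1ccc(F)cc1)N.c1c([C:4]#[N+:7][O-:5])ccc(c1)F>>c1cc([C:4]2=[N:7][O:5][C@@H:3](CNc3nc(c(s3)C(=O)c3ccc(cc3)F)N)[CH2:2]2)ccc1F`. This is a cycloaddition of a nitrile oxide to a terminal alkene.

Reading the drawing, I look at the atoms that change. On the alkene side, C2 is the terminal methylene carbon and, besides C3, carries only hydrogens, while C3 carries one hydrogen and a methylene group joined through an amine nitrogen to a sulfur-containing ring. On the other partner, C4 carries the fluorophenyl ring and is drawn triple-bonded to N7, which bears the positive formal charge, and O5 bears the negative one. In the product, C2-C4 and C3-O5 are new bonds, C2-C3 becomes single and C4-N7 is drawn as a double bond. The ketone and the amino group on the sulfur-containing ring are drawn the same on both sides. The product has gained a five-membered ring.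

Throughout, GFN2-xTB yielded charges and Wiberg bond orders. How long are the new bonds at the saddle point? What bond orders do they and the old bonds carry there? Which partner gives up electrons? How high is the climb, and where does the step finish? Behind both energies and geometries stands a neural network potential, OrbMol v2. The potential aims to copy ωB97M-V with def2-TZVPD. Geometries and energies both carry a correction from a small network trained on related steps at the potential's target DFT level.

The transition state has 2.13 Å for C2-C4 and 2.31 Å for C3-O5 at the saddle. The new bonds carry a C2-C4 bond order of 0.28 and a C3-O5 bond order of 0.19. Other bonds at the reacting atoms carry a C2-C3 bond order of 1.68, a C4-N7 bond order of 2.05 and an N7-O5 bond order of 1.37. As for who gives electrons, the substrate has given up electron density at the saddle point, and the fluorophenyl nitrile oxide has taken up electron density at the transition state. In the finished ring, the product has a C2-C4 length of 1.51 Å in the path's last minimum and C3-O5 measuring 1.44 Å at the end of the path.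

For the energies, values are gas-phase electronic energy, measured from the separate molecules. The calculation shows a 6.1 kcal/mol barrier. The step as a whole has a reaction energy of -56.4 kcal/mol between the separate, relaxed molecules of the two sides. The barrier comes from a single starting conformer.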